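`CC(=O)OC[C:9]1=[C:8](C(F)(F)F)[C@H:7]2CC[C@@H:4]1[C:5]2=[O:2]`

Same in both reactions: a bridged bicyclic ketone whose carbonyl carbon C5 links C4 and C7, a double bond between C8 and C9, and a trifluoromethyl group on C8. Both lose carbon monoxide. C7-C5 and C4-C5 break, and C5 leaves with O2. C7-C8 rises to a double bond, C9-C4 rises to a double bond, C5-O2 rises to a triple bond, and C8-C9 drops to a single bond. The ring left behind has six atoms and two double bonds.

What changes is the group on C9: acetoxymethyl in `CC(=O)OC[C:9]1=[C:8](C(F)(F)F)[C@H:7]2CC[C@@H:4]1[C:5]2=[O:2]`, dimethoxymethyl in `COC(OC)[C:9]1=[C:8](C(F)(F)F)[C@@H:7]2CC[C@H:4]1[C:5]2=[O:2]`. C9 loses no bond as drawn, but both of its ring bonds change order, and it is bonded to C4, which loses its bond to C5. The group itself takes no part in the bond changes.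

Open questions: how high is the barrier in each case? How long are the two breaking bonds at each transition state? Does the bond at C4, next to the changed position, look different between the two?

For the energies, the level is ωB97M-V/def2-TZVP//B3LYP-D3(BJ)/def2-SVP in the gas phase and the energies are given in electronic energy, unless something else is named; a barrier is counted from the reactant at its lowest located minimum. The first ketone shows a barrier of 37.3 kcal/mol in electronic energy above the reactant at its lowest located minimum at ωB97M-V/def2-TZVP//B3LYP-D3(BJ)/def2-SVP in the gas phase for the acetoxymethyl member. The second ketone shows a barrier of 38.3 kcal/mol in electronic energy above the reactant at its lowest located minimum at ωB97M-V/def2-TZVP//B3LYP-D3(BJ)/def2-SVP in the gas phase for the dimethoxymethyl member. Side by side, the barrier in electronic energy above the reactant at its lowest located minimum at ωB97M-V/def2-TZVP//B3LYP-D3(BJ)/def2-SVP in the gas phase of the dimethoxymethyl member lies 1.1 kcal/mol above that of the acetoxymethyl member.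

Now the transition states. By bond order is meant the Wiberg bond order in the IAO basis, at B3LYP-D3(BJ)/def2-SVP. C4 is bonded to C9. The bond to look at next is C4-C5, with C7-C5 beside it. C4-C5 at the transition state of the acetoxymethyl member, 2.12 Å, is longer than C7-C5, 2.07 Å. Turning to the dimethoxymethyl group, C7-C5 at the transition state of the dimethoxymethyl member, 2.10 Å, and C4-C5, 2.10 Å, are about the same.

How far has each of the two bonds come within each member? At the transition state of the acetoxymethyl member, C4-C5 and C7-C5 are about equally far along, and C4-C5 and C7-C5 are about equally far along at the transition state of the dimethoxymethyl member. Between the members, the two members are about the same in the C7-C5 distance, the C4-C5 distance, the mean share of their change in bond order that the two breaking bonds have made and the synchronicity, all at the transition state. Where along the path does the saddle point sit? The transition state is central in both members.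

Where does the step end? The reaction energy in electronic energy between the separate, relaxed molecules of the two sides at ωB97M-V/def2-TZVP//B3LYP-D3(BJ)/def2-SVP in the gas phase for the acetoxymethyl member, 8.0 kcal/mol, and that for the dimethoxymethyl member, 8.4 kcal/mol, are about the same.

One last comparison to keep beside the barrier gap from above: the barrier in electronic energy above the reactant at its lowest located minimum at B3LYP-D3(BJ)/def2-SVP in the gas phase for the acetoxymethyl member, 34.8 kcal/mol, and that for the dimethoxymethyl member, 34.5 kcal/mol, are about the same.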